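`CO[B:3](OC)[C@H:7]1[CH:8]=[CH:1][CH:4]=[C:9]1c1ccncc1>>CO[B:3](OC)[C@@H:8]1[CH:7]=[C:9](c2ccncc2)[CH:4]=[CH:1]1`

`CO[B:3](OC)[C@@H:7]1[CH:8]=[CH:1][CH:4]=[C:9]1C>>CO[B:3](OC)[C@H:8]1[CH:7]=[C:9](C)[CH:4]=[CH:1]1`

As drawn, from left to right, either reaction is a [1,5]-sigmatropic shift of a boryl group around a cyclopentadiene ring.

The single change between the two structures is the group on C9: the 4-pyridyl member carries a 4-pyridyl group there, a six-membered ring with one nitrogen, and the methyl member carries a methyl group. Each reactant is built on a five-membered carbon ring of C7, C8, C1, C4 and C9. C7 is the saturated ring carbon, holding one hydrogen and boron B3, which bears two methoxy groups. The ring's double bonds are C8-C1 and C4-C9, and the single bond C1-C4 joins them.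

In both members, B3-C8 forms and B3-C7 breaks in the same step. C7 and C8 are neighbours in the ring, so boron ends up on the adjacent carbon. In the ring, C7-C9 rises to a double bond and C1-C4 rises to a double bond, while C8-C1 drops to a single bond and C4-C9 drops to a single bond.

The changed group sits on C9, an atom that neither gains nor loses a bond to boron. C9 is bonded directly to C7, the carbon that gives up boron, and lies two bonds from C8, the carbon that receives it. Each product is again a cyclopentadiene, with C8 as the saturated carbon holding boron and one hydrogen, and with C7 standing between C8 and the substituted C9.

Gaps of 1.0 kcal/mol or less are left uncalled; no structure is optimised anew in the solvent model: the geometries are the gas-phase ones; the two barriers have one kind of zero: the reactant at its lowest located minimum; all barriers here are electronic energies from one level, B3LYP-D3(BJ)/def2-SVP. The 4-pyridyl member comes to a barrier of 14.8 kcal/mol in the gas phase, the methyl member to one of 15.9 kcal/mol; between the two lies a gap of 1.1 kcal/mol, the 4-pyridyl member being the lower. The 4-pyridyl member's barrier stands at 14.8 kcal/mol and the methyl member's at 15.1 kcal/mol in a conductor-like polarizable continuum model of toluene; with 0.3 kcal/mol between the two, the barriers are too close to call. The change from the gas phase to the conductor-like model of toluene moves the 4-pyridyl member's barrier by 0.0 kcal/mol and the methyl member's by -0.8 kcal/mol; the gap between the two, counted as the methyl member's barrier less the 4-pyridyl member's, changes from +1.1 kcal/mol to +0.3 kcal/mol, by 0.8 kcal/mol. For the 71 pairs counted in this class, which 53 reactions make up, 0.1 kcal/mol is the median size of a barrier's move and 0.1 kcal/mol that of a gap's; eight of ten gaps move by 0.4 kcal/mol or less; of the 45 pairs whose gap is called in the gas phase, the order is kept in the conductor-like model of toluene by 42, turned round by none and too close to call for 3; the count holds this pair too. Where a further pair of the class comes in, the gap in the conductor-like model of toluene is usually found within 0.4 kcal/mol of the gap in the gas phase; the barriers themselves move no further in this class: 0.1 kcal/mol in the median against 0.1 kcal/mol; these numbers leave aside how near the continuum model comes to the truth. With 0.8 kcal/mol, the move of this pair's gap lies beyond the 0.4 kcal/mol that eight of ten keep; the 4-pyridyl member has the lower barrier in the gas phase; in the conductor-like model of toluene the two are too close to call.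

How often such an estimate holds was counted on some computed cases of the class; for further cases it may hold less often.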